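The bonds to be made and broken are read from the reaction as drawn: `CC(=O)[C:5]1=[C:10](C(C)(C)C)[O:9][C:2](=[O:7])[C:6]1=[O:8]>>CC(=O)[C:5]([C:10](C(C)(C)C)=[O:9])=[C:6]=[O:8].[C-:2]#[O+:7]`. The step drawn here, read from left to right, is a loss of carbon monoxide from a furan-2,3-dione to an alpha-oxoketene. Two bonds break, O9-C2 and C2-C6, and no bond forms between atoms that are unbonded in the reactant. The reactant is a five-membered ring of C5, C10, O9, C2 and C6, with O9 as its one ring oxygen. C2 lies between O9 and C6 and carries O7 outside the ring, while C6 carries O8. A ring double bond joins C5 and C10; C5 bears an acetyl group and C10 a tert-butyl group. The product side holds two molecules. One is carbon monoxide, made up of C2 and O7, with a formal negative charge on C2 and a formal positive charge on O7: C2-O7 rises to a triple bond. The other is an open chain, the alpha-oxoketene. In it, C6-C5 rises to a double bond and C5-C10 drops to a single bond. C6 is the ketene carbon, doubly bonded to both C5 and O8. O9-C10 rises to a double bond, which makes C10 a ketone carbon between C5 and the tert-butyl group. Both levels are run on one set of geometries, from B3LYP-D3(BJ)/def2-SVP; a reaction energy is the difference between the separate, relaxed molecules of the two sides; the comparison is of electronic energies in the gas phase. At B3LYP/def2-SVP this step's reaction energy is 17.7 kcal/mol; at B3LYP-D3(BJ)/def2-SVP it is 20.8 kcal/mol, a shift of +3.1 kcal/mol. Among the 350 steps counted for this class, the shift has a median of +3.0 kcal/mol, eight of ten from +2.6 kcal/mol to +3.2 kcal/mol; among those counted, this step lies inside that span. As to a further step of the class, the reaction energy at B3LYP-D3(BJ)/def2-SVP is estimated as the one at B3LYP/def2-SVP plus 3.0 kcal/mol, usually to within 0.4 kcal/mol, that span's farthest reach from its median; the margin is on the shift between the two levels alone, not on how accurate either level is. Worked on this step, 17.7 kcal/mol plus 3.0 kcal/mol makes 20.7 kcal/mol, against 20.8 kcal/mol at B3LYP-D3(BJ)/def2-SVP; the two values lie 0.1 kcal/mol apart, inside the margin.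

How often such an estimate holds was counted on some computed cases of the class; for further cases it may hold less often.

With the geometries unchanged, a better level, ωB97M-V/def2-TZVP, gives this step a reaction energy of +12.4 kcal/mol.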